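`Br[c:7]1o[cH:6][cH:8][cH:5]1.C1CC1[CH:2]=[O:1]`

The one position that varies in this case is C7 of a furan ring, and four groups are tried there: bromo in `Brc1ccco1`, methoxy in `COc1ccco1`, methylthio in `CSc1ccco1` and chloro in `Clc1ccco1`. The partner stays the same throughout, the cyclopropyl aldehyde `O=CC1CC1`. The bromo member can stand for the reaction as drawn: `Br[c:7]1o[cH:6][cH:8][cH:5]1.C1CC1[CH:2]=[O:1]>>Br[C@:7]12O[C@H:6]([CH:8]=[CH:5]1)[O:1][C@@H:2]2C1CC1`.

All four members share the same changes of bonding. Two bonds form, C7-C2 and C6-O1. The ring carbon C7 joins the aldehyde carbon C2, and C6, the carbon on the other side of the ring oxygen, joins the aldehyde oxygen O1. Within the furan ring, C5-C8 rises to a double bond, while C7-C5 and C8-C6 each drop to a single bond. In the aldehyde, C2-O1 drops to a single bond. The reacting atoms C7, C5, C8, C6, O1 and C2 form a ring of six atoms at the transition state. The furan oxygen stands outside that ring of reacting atoms. It keeps its bonds to C7 and C6, and in the bicyclic product, drawn for the bromo member as `Br[C@]12C=C[C@H](O[C@@H]1C1CC1)O2`, it bridges these two carbons.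

What differs between the members sits directly on a reacting atom. The varied group is bonded to C7, one of the two ring carbons that takes a new bond, whereas C6 bears a hydrogen in every member. In the product, C7 carries the varied group, the bridging oxygen, C5 and C2, with no hydrogen left on it. The cyclopropyl group stays on C2 in all four cases, and C5 and C8 keep their hydrogens.

By the atom attached to C7, the members fall into two pairs. Bromo and chloro each place a single halogen atom there, with nothing further attached to it. Methoxy and methylthio place an oxygen and a sulfur atom there, and each of these atoms carries a methyl group. The drawn structures also allow a second reading: sulfur and chlorine share a row of the periodic table, while oxygen and bromine each stand in a different row. Three questions are open. How high is the barrier for each member? Do the barriers divide along the two pairs? Which other quantity changes from member to member along with the barrier?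

The energies need a convention: barriers are counted from the separated molecules; unless something else is named they are given in electronic energy, in the gas phase, at ωB97M-V/def2-TZVP//B3LYP-D3(BJ)/def2-SVP. Setting one member of each pair side by side, the calculation finds that the barrier in electronic energy above the separated molecules at ωB97M-V/def2-TZVP//B3LYP-D3(BJ)/def2-SVP in the gas phase for the bromo member, 26.7 kcal/mol, is lower than that for the methoxy member, 28.4 kcal/mol. The two remaining members, again one from each pair, come next: the barrier in electronic energy above the separated molecules at ωB97M-V/def2-TZVP//B3LYP-D3(BJ)/def2-SVP in the gas phase for the methylthio member, 27.8 kcal/mol, and that for the chloro member, 26.8 kcal/mol, are about the same. The four computed barriers cover a range of 1.7 kcal/mol between the lowest and the highest value of the barrier in electronic energy above the separated molecules at ωB97M-V/def2-TZVP//B3LYP-D3(BJ)/def2-SVP in the gas phase in the series. Beside it the calculation places a range of 1.3 kcal/mol between the lowest and the highest value of the barrier in electronic energy above the separated molecules at B3LYP-D3(BJ)/def2-SVP in the gas phase in the series.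

The next quantity belongs to the whole step, from the separated molecules to the bicyclic product. Does the reaction energy change from member to member along with the barrier? In rising order of the reaction energy in electronic energy between the separate, relaxed molecules of the two sides at ωB97M-V/def2-TZVP//B3LYP-D3(BJ)/def2-SVP in the gas phase: the methoxy member, 1.5 kcal/mol, and the bromo member, 1.6 kcal/mol, and the chloro member, 1.8 kcal/mol, about the same; the methylthio member, 3.6 kcal/mol.

A further quantity lies in the transition state itself. The two forming bonds differ as drawn: C7-C2 joins two carbons and involves the atom that carries the varied group, whereas C6-O1 joins a carbon that bears hydrogen to the aldehyde oxygen. How far has each of them come at the saddle point, and how does that vary across the four groups? The measure used here is stated plainly: bond orders are Wiberg bond orders in the IAO basis, at B3LYP-D3(BJ)/def2-SVP. As for the position of the saddle point along the path, the transition state is central in all four members.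

Taking the members in turn, C7-C2 has covered 58% of the way to its product bond order at the transition state of the bromo member, and C6-O1 has covered 44% of the way to its product bond order. The methoxy member comes next: C7-C2 has covered 59% of the way to its product bond order at the transition state of the methoxy member, and C6-O1 has covered 43% of the way to its product bond order. For the methylthio group on C7, C7-C2 has covered 59% of the way to its product bond order at the transition state of the methylthio member, and C6-O1 has covered 46% of the way to its product bond order. With the chloro group in that position, C7-C2 has covered 58% of the way to its product bond order at the transition state of the chloro member, and C6-O1 has covered 43% of the way to its product bond order.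

One number per member can describe how evenly the two new bonds develop at the saddle point. How does it read within each pair? For the two halogen groups, the calculation assigns a synchronicity of 0.86 at the transition state of the bromo member and a synchronicity of 0.85 at the transition state of the chloro member. For the two groups that carry a methyl, it assigns a synchronicity of 0.85 at the transition state of the methoxy member and a synchronicity of 0.87 at the transition state of the methylthio member.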